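Two bonds have to be made in `COC(=O)C[C:8](=[O:3])[CH:2]=[C:6]=[O:9].C[C:7]#[CH:5]>>COC(=O)C[c:8]1[o:3][c:7](C)[cH:5][c:6](=[O:9])[cH:2]1`: O3-C7 and C6-C5. O3 is the oxygen on C8, C7 is the alkyne carbon that bears the methyl group, C5 is the alkyne carbon that bears hydrogen, and C6 is the ketene carbon that carries O9. Nothing has to be cut outright in the drawing; multiple bonds have to shift instead. O3-C8 drops to a single bond. C2-C6 drops to a single bond. C8-C2 rises to a double bond. The triple bond C7-C5 drops to a double bond.

As drawn, from left to right, this step is a [4+2] cycloaddition of an alpha-oxoketene with an alkyne to a 4H-pyran-4-one.

What has to be known now? How high does the saddle point between these two ends stand? Does one number exist for that height, or several? Which kind of energy is meant, and from which zero does the count start? A sceptic accepts no figure until those questions have answers. Here the level is ωB97M-V/def2-TZVP//B3LYP-D3(BJ)/def2-SVP in the gas phase and the energies are given in electronic energy, unless something else is named; a barrier is counted from the separated molecules. On that footing the calculation finds a barrier in electronic energy above the separated molecules at ωB97M-V/def2-TZVP//B3LYP-D3(BJ)/def2-SVP in the gas phase that comes to 20.6 kcal/mol.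

That figure describes a bare electronic surface. What happens once the vibrations enter? With its zero-point term, the saddle point has a barrier in electronic energy with zero-point energy above the separated molecules at ωB97M-V/def2-TZVP//B3LYP-D3(BJ)/def2-SVP in the gas phase that comes to 21.6 kcal/mol. And the enthalpy? Here the path shows a barrier in enthalpy above the separated molecules at ωB97M-V/def2-TZVP//B3LYP-D3(BJ)/def2-SVP in the gas phase that comes to 21.1 kcal/mol. The free energy is the next thing to ask about, and the computed path carries a barrier in free energy (harmonic, 1 atm) above the separated molecules at ωB97M-V/def2-TZVP//B3LYP-D3(BJ)/def2-SVP in the gas phase that comes to 32.5 kcal/mol. Does the treatment of the low modes change that answer? The saddle point now stands at a barrier in free energy (low modes after Grimme, 1 atm) above the separated molecules at ωB97M-V/def2-TZVP//B3LYP-D3(BJ)/def2-SVP in the gas phase that comes to 33.3 kcal/mol.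

Which reference state belongs to such a figure? For dissolved molecules, the standard state of a free energy is a fixed reference concentration, the molar one. With that choice the calculation arrives at a barrier in free energy (harmonic, 1 M) above the separated molecules at ωB97M-V/def2-TZVP//B3LYP-D3(BJ)/def2-SVP in the gas phase that comes to 30.6 kcal/mol. Its companion is a barrier in free energy (low modes after Grimme, 1 M) above the separated molecules at ωB97M-V/def2-TZVP//B3LYP-D3(BJ)/def2-SVP in the gas phase that comes to 31.4 kcal/mol.

One question remains: where does the count begin? Two partners offer two candidates, the separated molecules and the complex that they form. How far apart do those two zeros lie? Counted from the complex of the two partners the barrier in electronic energy at B3LYP-D3(BJ)/def2-SVP in the gas phase is 6.0 kcal/mol higher than counted from the separated molecules. The depth of the complex is no sharp number here: in a double-zeta basis close partners borrow each other's basis functions, and that lowers both the complex and the transition state by a few kcal/mol against the separated molecules. The second zero brings a barrier in electronic energy above the complex of the two partners at ωB97M-V/def2-TZVP//B3LYP-D3(BJ)/def2-SVP in the gas phase that comes to 24.9 kcal/mol. On that zero also stands a barrier in free energy (harmonic, 1 M) above the complex of the two partners at ωB97M-V/def2-TZVP//B3LYP-D3(BJ)/def2-SVP in the gas phase that comes to 27.9 kcal/mol.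

Where does the step lead? The path ends with a reaction energy in electronic energy between the minima at the two ends of the path at ωB97M-V/def2-TZVP//B3LYP-D3(BJ)/def2-SVP in the gas phase that comes to -51.3 kcal/mol. The path also carries a reaction energy in electronic energy between the minima at the two ends of the path at B3LYP-D3(BJ)/def2-SVP in the gas phase that comes to -54.9 kcal/mol.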